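Question: for the rearrangement `C[C:2](=[CH2:9])[N:8]([OH:3])[NH:1]N>>C[C:2]([CH3:9])([N:8]=[O:3])[NH:1]N`, how high is the barrier, how long are the two forming bonds at the saddle point, and where does that saddle point lie between the two sides?

The forecaster could see the two drawn structures, the list of bonds that change, and the level and medium of the calculation; it could see no geometry, no energy and no bond order. The drawings themselves say this. In the reactant `[CH2:9]=[C:2](C)[N:8]([OH:3])[NH:1]N`, N8 carries three things: the hydroxyl group made of O3 and H3, the hydrazinyl nitrogen N1, and the alkene carbon C2, which is doubly bonded to the methylene carbon C9. In the product `C[C:2]([CH3:9])([N:8]=[O:3])[NH:1]N`, C2 has four single bonds, among them one to N1 and one to the nitroso nitrogen N8, and C9 has become a methyl carbon. Setting the two pictures side by side gives the changes. C9-H3 forms. N1-C2 forms. O3-H3 breaks. N8-N1 breaks. N8-O3 rises to a double bond, and C2-C9 drops to a single bond.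

The forecaster pictured the shift of N1 as a tight arrangement of three centres. It reasoned that the hydrogen transfer would close a small ring beside it. The forecaster argued that the two events together should ask for a marked distortion of the enamine part, and it concluded that the barrier should be high. The forecaster assumed that H3 would sit between oxygen and carbon in about equal measure, and it guessed the length of the new bond to hydrogen on that footing. The forecaster thought that the new bond from N1 to carbon would still be a good deal longer than a finished single bond. The forecaster judged the hydrogen transfer to be advanced and the bond formation to be incomplete, and it concluded that the transition state would be central.

Now the saddle point as the calculation has it. The reacting atoms form a ring of six atoms there. The geometry shows lengths of 1.73 Å for C9-H3 and 1.62 Å for N1-C2 and 1.07 Å for O3-H3 and 1.65 Å for N8-N1 at the transition state. To say how far each bond has changed, a convention is needed: the charges are IAO charges and the bond orders are of Wiberg's kind, in the IAO basis, at B3LYP-D3(BJ)/def2-SVP on the data set's geometries. For the two forming bonds the calculation gives this comparison: the bond order of C9-H3 at the transition state, 0.23, is smaller than that of N1-C2, 0.65. For the two breaking bonds, the bond order of O3-H3 at the transition state, 0.63, is smaller than that of N8-N1, 0.73. Expressed as shares of the whole change, N1-C2 stands at 71% of its change in bond order at the transition state, and C9-H3 stands at 24% of its change in bond order. For the breaking pair, O3-H3 stands at 27% of its change in bond order, and N8-N1 stands at 29% of its change in bond order. Over all four, the four forming and breaking bonds have made 38% of their change in bond order on average. The two bonds that only change their order appear as N8-O3 with a bond order of 1.19 and C2-C9 with a bond order of 1.32. The charges at the two ends of the hydrogen transfer are a charge of -0.39 e on O3 and a charge of -0.63 e on C9.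

The question of height comes next, and it needs its own convention: unless something else is named, an energy here is an electronic energy at B3LYP-D3/TZVP in the gas phase, and a barrier is counted from the reactant as the data set optimised it on its own. The energies are the RGD1 data set's own, at B3LYP-D3/TZVP; the set assigned the saddle point to this reaction with a trained classifier and reports no path followed from it at a DFT level; bond orders and charges are ours, at B3LYP-D3(BJ)/def2-SVP on the data set's geometries. For the forward direction the calculation gives a 56.7 kcal/mol barrier in electronic energy at B3LYP-D3/TZVP in the gas phase (above the reactant as the data set optimised it on its own). Between the two sides it gives a reaction energy of -13.4 kcal/mol in electronic energy at B3LYP-D3/TZVP in the gas phase (between the molecules of the two sides, each as the data set optimised it on its own). The way back has a reverse barrier of 70.0 kcal/mol in electronic energy at B3LYP-D3/TZVP in the gas phase (above the product as the data set optimised it on its own).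

The verdicts follow, item by item. On the height: the blind forecast of 45.0 kcal/mol for the barrier in electronic energy at B3LYP-D3/TZVP in the gas phase (above the reactant as the data set optimised it on its own) came out 11.7 kcal/mol too low. On the new bond to hydrogen: the blind forecast of 1.35 Å for C9-H3 at the transition state came out 0.38 Å too short. On the new bond from the hydrazinyl nitrogen to carbon: the forecast of 1.95 Å for N1-C2 came out 0.33 Å too long. On the place of the saddle point: the blind forecast that the transition state would be central does not hold: the saddle point is early.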